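`C[N+:9]([C-:7](c1ccc(C(F)(F)F)cc1)[CH:2]=[CH2:8])=[CH2:1]`

The bonds at stake are C1-C8, C2-C8, C7-C2 and N9-C1, in this reaction: `C[N+:9]([C-:7](c1ccc(C(F)(F)F)cc1)[CH:2]=[CH2:8])=[CH2:1]>>C[N:9]1[C:7](c2ccc(C(F)(F)F)cc2)=[CH:2][CH2:8][CH2:1]1`. As drawn, from left to right, this step is a 1,5-electrocyclisation of a C-vinyl azomethine ylide.

Start with the reactant. It is neutral overall and carries two formal charges as drawn, plus on N9 and minus on C7. N9 has three carbon substituents: a methyl group, the methylene end C1, held by a double bond, and C7, held by a single bond. C7 bears two groups beyond N9: a phenyl ring with a trifluoromethyl group at the para position, and the vinyl group made up of C2 and C8. C2 carries one hydrogen, and the terminal carbon C8 carries two. C1 carries two as well. C1 and C8 stand at the two ends of a chain of five atoms, running C1, N9, C7, C2, C8, and the reactant has no bond between those two ends.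

Across the step, C1-C8 forms. N9-C1 drops to a single bond, C2-C8 drops to a single bond, and C7-C2 rises to a double bond. No hydrogen moves, the methyl group stays on N9, and the aryl ring stays on C7.

The product has no formal charges. What is new in it is a five-membered ring of N9, C7, C2, C8 and C1, with one carbon-carbon double bond, C7-C2. C7 now bears the aryl ring on that double bond, and C1 and C8 are the two methylene groups of the ring.

Both barriers are electronic energies in the gas phase, counted from the reactant at its lowest located minimum, on geometries from B3LYP-D3(BJ)/def2-SVP. At B3LYP-D3(BJ)/def2-SVP this step's barrier is 10.8 kcal/mol, at B3LYP-D3(BJ)/def2-TZVP 11.2 kcal/mol: a move by +0.4 kcal/mol. Of its class 49 steps are computed alike: for them that move has a median of +0.5 kcal/mol, and eight of ten lie between +0.3 kcal/mol and +1.0 kcal/mol: this step lies inside that span. A small median move, +0.5 kcal/mol: what counts on a next step of this class computed alike is the allowance, 0.5 kcal/mol around the barrier at B3LYP-D3(BJ)/def2-SVP with the median added: it held in eight of ten or more of these steps. This step's own sum, 11.3 kcal/mol, misses its barrier at B3LYP-D3(BJ)/def2-TZVP by 0.1 kcal/mol: within the allowance; taken as it is, the barrier at B3LYP-D3(BJ)/def2-SVP misses that at B3LYP-D3(BJ)/def2-TZVP by 0.4 kcal/mol; this step is itself among the 49 steps counted.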